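Two small carbonyl compounds meet in this case. In `CC[CH:8]=[C:6]=O`, C8 carries an ethyl group and one hydrogen and is doubly bonded to C6, which also holds a terminal oxygen. In `CC(C)[CH:3]=[O:7]`, C3 carries an isopropyl group and one hydrogen and is doubly bonded to O7. The product `CC[C@H:8]1[C:6](=O)[O:7][C@@H:3]1C(C)C` contains a four-membered ring of C8, C6, O7 and C3, with the ethyl group on C8, the isopropyl group on C3 and an oxygen outside the ring doubly bonded to C6. Two bonds form, C8-C3 and C6-O7. C8-C6 drops to a single bond, and so does C3-O7.

The saddle point of this step and the minima on both sides were optimised at B3LYP-D3(BJ)/def2-SVP, and each other level discussed here is a single point on those geometries. Two questions are open. How high is the saddle point? How far does that number differ from level to level? For the discussion that comes, the level is B3LYP-D3(BJ)/def2-SVP in the gas phase and the energies are given in electronic energy, unless something else is named; a barrier is counted from the separated molecules.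

The shifts come before the barriers themselves. Consider B3LYP/def2-SVP first, where the dispersion term is absent: at B3LYP-D3(BJ)/def2-SVP, in electronic energy, the D3(BJ) dispersion term lowers the barrier, counted from the separated molecules, by 5.0 kcal/mol. A change of basis set comes next: in electronic energy in the gas phase, the change from B3LYP-D3(BJ)/def2-SVP to B3LYP-D3(BJ)/6-31G(d)//B3LYP-D3(BJ)/def2-SVP lowers the barrier, counted from the separated molecules, by 1.5 kcal/mol. The remaining level has another functional and another basis set: in electronic energy in the gas phase, the change from B3LYP-D3(BJ)/def2-SVP to ωB97X-D/def2-TZVP//B3LYP-D3(BJ)/def2-SVP raises the barrier, counted from the separated molecules, by 4.9 kcal/mol.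

These are differences between levels, and the barriers behind them can now be set out for this one saddle point. With the saddle point and the minima on both sides kept as optimised at B3LYP-D3(BJ)/def2-SVP, the barrier in electronic energy above the separated molecules in the gas phase comes to 19.1 kcal/mol at B3LYP-D3(BJ)/def2-SVP, 24.1 kcal/mol at B3LYP/def2-SVP, 17.6 kcal/mol at B3LYP-D3(BJ)/6-31G(d) and 24.0 kcal/mol at ωB97X-D/def2-TZVP.

Now the energy of the whole reaction, from the separated reactants to the product. The calculation arrives at a -34.8 kcal/mol reaction energy in electronic energy between the separate, relaxed molecules of the two sides at B3LYP-D3(BJ)/def2-SVP in the gas phase. Beside it stands a -29.0 kcal/mol reaction energy in electronic energy between the separate, relaxed molecules of the two sides at B3LYP/def2-SVP//B3LYP-D3(BJ)/def2-SVP in the gas phase. The third entry is a -35.8 kcal/mol reaction energy in electronic energy between the separate, relaxed molecules of the two sides at B3LYP-D3(BJ)/6-31G(d)//B3LYP-D3(BJ)/def2-SVP in the gas phase. The account closes with a -35.0 kcal/mol reaction energy in electronic energy between the separate, relaxed molecules of the two sides at ωB97X-D/def2-TZVP//B3LYP-D3(BJ)/def2-SVP in the gas phase.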